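Question: for the step `CC(C)(C)OC(=O)[CH:2]=[N+:5]=[N-:7].FC[C:6]#[CH:4]>>CC(C)(C)OC(=O)[C@@H:2]1[N:5]=[N:7][C:6](CF)=[CH:4]1`, what is the barrier, and how many different numbers can that one word stand for?

Two bonds have to be made, C2-C4 and N7-C6. C2 carries the ester group and N7 is the end atom of the diazo unit; C4 is the alkyne carbon with the hydrogen, and C6 is the one with the fluoromethyl group. As drawn, no bond has to break outright. C2-N5 drops to a single bond, C4-C6 drops to a double bond, and the five atoms C2, N5, N7, C6 and C4 close into a ring. As drawn, from left to right, this step is a 1,3-dipolar cycloaddition of a diazo compound to an alkyne. In the calculation, the reacting atoms at the saddle point form a ring of five atoms, and the carbonyl group on C2 is s-trans, with its oxygen on the side of its bond to C2 away from the double bond C2-N5.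

What does it cost to reach that saddle point, and what happens to the figure when the kind of energy, the level of theory or the medium is changed?

Unless something else is named, barriers are counted from the separated molecules and given in electronic energy, in the gas phase, at ωB97M-V/def2-TZVP//B3LYP-D3(BJ)/def2-SVP. On this footing the calculation gives a barrier of 15.8 kcal/mol at ωB97M-V/def2-TZVP//B3LYP-D3(BJ)/def2-SVP in the gas phase, in electronic energy, above the separated molecules.

Vibrations enter next, one kind of energy at a time. With zero-point energy included, the step stands at a barrier of 16.7 kcal/mol at ωB97M-V/def2-TZVP//B3LYP-D3(BJ)/def2-SVP in the gas phase, in electronic energy with zero-point energy, above the separated molecules. Enthalpy comes to a barrier of 16.3 kcal/mol at ωB97M-V/def2-TZVP//B3LYP-D3(BJ)/def2-SVP in the gas phase, in enthalpy, above the separated molecules. Free energy brings in a barrier of 28.6 kcal/mol at ωB97M-V/def2-TZVP//B3LYP-D3(BJ)/def2-SVP in the gas phase, in free energy (harmonic, 1 atm), above the separated molecules. The change of standard state gives a barrier of 26.7 kcal/mol at ωB97M-V/def2-TZVP//B3LYP-D3(BJ)/def2-SVP in the gas phase, in free energy (harmonic, 1 M), above the separated molecules.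

The treatment of low modes is the next choice. The treatment after Grimme gives each vibration an entropy between that of a harmonic oscillator and that of a free rotor, the softer the vibration, the closer to the rotor, while zero-point energy and enthalpy stay harmonic. With it the step has a barrier of 29.6 kcal/mol at ωB97M-V/def2-TZVP//B3LYP-D3(BJ)/def2-SVP in the gas phase, in free energy (low modes after Grimme, 1 atm), above the separated molecules. The change of standard state then gives a barrier of 27.7 kcal/mol at ωB97M-V/def2-TZVP//B3LYP-D3(BJ)/def2-SVP in the gas phase, in free energy (low modes after Grimme, 1 M), above the separated molecules.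

Now the level of theory. Level after level on the same structures (the saddle point and the minima on both sides, from B3LYP-D3(BJ)/def2-SVP), the barrier in electronic energy above the separated molecules in the gas phase reads 12.2 kcal/mol at B3LYP-D3(BJ)/def2-SVP, 10.5 kcal/mol at B3LYP-D3(BJ)/6-31G(d), 15.3 kcal/mol at ωB97X-D/def2-SVP, 18.0 kcal/mol at ωB97X-D/def2-TZVP and 15.8 kcal/mol at ωB97M-V/def2-TZVP. Three of these values also appear as shifts. First, set against B3LYP-D3(BJ)/def2-SVP, B3LYP-D3(BJ)/6-31G(d)//B3LYP-D3(BJ)/def2-SVP lowers the barrier, counted from the separated molecules, by 1.7 kcal/mol; both barriers are in electronic energy in the gas phase. Second, set against B3LYP-D3(BJ)/def2-SVP, ωB97X-D/def2-SVP//B3LYP-D3(BJ)/def2-SVP raises the barrier, counted from the separated molecules, by 3.1 kcal/mol; both barriers are in electronic energy in the gas phase. Third, set against B3LYP-D3(BJ)/def2-SVP, ωB97X-D/def2-TZVP//B3LYP-D3(BJ)/def2-SVP raises the barrier, counted from the separated molecules, by 5.8 kcal/mol; both barriers are in electronic energy in the gas phase.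

The medium comes last, with three continuum settings at hand. In the first, the barrier, counted from the separated molecules, rises by 1.8 kcal/mol on the way from the gas phase into a conductor-like polarizable continuum model of acetonitrile, at B3LYP-D3(BJ)/def2-SVP, in electronic energy. In the second, the barrier, counted from the separated molecules, moves by 0.8 kcal/mol on the way from the gas phase into the SMD (solvation model based on density) continuum model of acetonitrile, at B3LYP-D3(BJ)/def2-SVP, in electronic energy: the two values count as about the same. In the third, the barrier, counted from the separated molecules, moves by 0.2 kcal/mol on the way from the gas phase into the SMD (solvation model based on density) continuum model of toluene, at B3LYP-D3(BJ)/def2-SVP, in electronic energy: the two values count as about the same.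

The step leads to the five-membered ring of the product. The step has a -45.4 kcal/mol reaction energy at ωB97M-V/def2-TZVP//B3LYP-D3(BJ)/def2-SVP in the gas phase, in electronic energy, between the minima at the two ends of the path. It also shows a -39.6 kcal/mol reaction energy at B3LYP-D3(BJ)/def2-SVP in the gas phase, in electronic energy, between the minima at the two ends of the path.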